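A: The step as drawn: `C(NCCCC[N:7]([C@H]1Cc2cccc(c2CC1)O)C)(=O)c1ccc(-c2ccccc2)cc1.C[CH2:9][Br:6]>>C[N@@+:7](CCCCNC(=O)c1ccc(-c2ccccc2)cc1)([C@@H]1CCc2c(O)cccc2C1)[CH2:9]C.[Br-:6]`. The substrate carries N7 and the bromoethane carries C9. On N7 sit a methyl group, a four-carbon chain that runs to an amide nitrogen, and a ring methine carbon. That carbon belongs to a six-membered ring fused to a benzene ring with a hydroxyl group.

B: And beside C9?

A: C9 is a methylene carbon with a methyl group and Br6 on it.

B: Which bonds have to change?

A: N7-C9 forms and C9-Br6 breaks. In the product N7 bears four carbon groups and a formal positive charge, and Br6 stands alone as bromide. As drawn, the step is a displacement of halide from an alkyl halide by a tertiary amine.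

B: Three things are open, then. How long are those two bonds at the transition state, which partner gives electrons, and what is the barrier?

A: Take the geometry. The saddle point shows an N7-C9 length of 2.12 Å and C9-Br6 at 2.50 Å in the transition state.

B: Against which lengths on the two sides of the step?

A: The optimised structures have C9-Br6 at 1.96 Å in the path's first minimum, and N7-C9 measuring 1.53 Å at the product end.

B: Is there a second measure of those two bonds beside length?

A: There is: charges and Wiberg bond orders are those of GFN2-xTB. The saddle point carries an N7-C9 bond order of 0.29 at the transition state and a C9-Br6 bond order of 0.56.

B: Which of the two partners has given electrons there?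

A: The substrate has given up charge at the saddle point, and the bromoethane has taken up charge at the transition state.

B: That leaves the height.

A: For the height, energies are gas-phase electronic energy, counted from the complex of the two partners, except where stated. The energies and coordinates rest on the neural network potential OrbMol v2. The step carries a barrier that comes to 26.6 kcal/mol. One starting conformer stands behind the barrier. The potential aims to copy ωB97M-V in def2-TZVPD.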